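Between which labelled atoms must bonds be made and broken in `C[C:2](=[CH2:8])[N-:7][N+:9]#[C:6]c1ccncc1>>C[C:2]1=[N:7][N:9]=[C:6](c2ccncc2)[CH2:8]1`?

The step drawn here, read from left to right, is a 1,5-electrocyclisation of an N-vinyl nitrile imine.

C6-C8 is the new bond, and it closes the ring. No pair of atoms bonded on the left stands apart on the right. Three drawn bonds change their multiplicity instead: C2-C8 drops to a single bond, N7-C2 rises to a double bond, and C6-N9 is triple on the left and double on the right.

What is the molecule on the left? It is an open chain with two formal charges, negative on N7 and positive on N9. C2 carries a methyl group and is joined to N7. C8 is a methylene end with two hydrogens, doubly bonded to C2. At the other end of the chain, C6 carries a pyridine ring, attached through the ring carbon across from the ring nitrogen.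

What is the molecule on the right? It is a neutral five-membered ring with no formal charges. The ring atoms are C2, N7, N9, C6 and C8, and the two nitrogens are neighbours. C8 is now a methylene group between C2 and C6.

Electronic energies in the gas phase are used throughout; a reaction energy is the difference between the reactant and the product, each at its lowest located minimum; one set of geometries, optimised at B3LYP-D3(BJ)/def2-SVP, serves both levels.

The reaction energy of this step is -40.3 kcal/mol at B3LYP-D3(BJ)/def2-SVP, -52.1 kcal/mol at ωB97M-V/def2-TZVP; that is a shift of -11.8 kcal/mol.

Within the class, over 133 counted steps, shifts run from -12.4 kcal/mol to -10.3 kcal/mol in eight cases of ten, with a median of -11.2 kcal/mol; this step is among those counted and lies inside that span.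

For a further step of this class, take 11.2 kcal/mol off its reaction energy at B3LYP-D3(BJ)/def2-SVP to estimate the one at ωB97M-V/def2-TZVP, with a margin of 1.2 kcal/mol, that span's farthest reach from its median; it is the shift's spread that the margin measures: how near either level comes to the true value is another matter.

For this step the rule yields -40.3 kcal/mol less 11.2 kcal/mol, that is -51.5 kcal/mol; the calculation at ωB97M-V/def2-TZVP has -52.1 kcal/mol; the two values lie 0.6 kcal/mol apart, inside the margin.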